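Which bonds have to be made and broken in `CC(C)(C)[C:3](/[CH:9]=[CH:2]\[O:6][SiH:8](C)C)=[O:5]>>CC(C)(C)/[C:3](=[CH:9]/[CH:2]=[O:6])[O:5][SiH:8](C)C`?

O5-Si8 has to be made and O6-Si8 has to be broken. As drawn, from left to right, this step is a 1,5-shift of a silyl group between the two oxygens of a silyl enol ether of a 1,3-dicarbonyl compound.

Let us walk along the reactant, one atom at a time. C3 carries a tert-butyl group and is doubly bonded to O5, so this end of the molecule is a ketone. C3 is joined to C9 by a single bond. C9 and C2 each carry one hydrogen and are joined to each other by a double bond. C2 holds O6 by a single bond, and O6 holds Si8. Si8 bears one hydrogen and two methyl groups. Across the C9-C2 double bond, C3 and O6 are drawn cis. O5 and O6 are the two ends of an open chain of five atoms: O5, C3, C9, C2, O6. The molecule contains no ring and carries no formal charge.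

Four other bonds change their order in the same step. C3-C9 rises to a double bond, and so does C2-O6. O5-C3 drops to a single bond, and so does C9-C2.

In the product, Si8 is bonded to O5, and the silyl enol ether now lies at the tert-butyl end of the chain. C3 bears the tert-butyl group, O5 and the new double bond to C9. C2 is now an aldehyde carbon, with one hydrogen and a double bond to O6. Across the C3-C9 double bond, O5 and C2 are drawn cis.

Geometries from B3LYP-D3(BJ)/def2-SVP; on them electronic energies in the gas phase, barriers from the reactant at its lowest located minimum.

This step's barrier is 9.0 kcal/mol at B3LYP/def2-SVP and 8.7 kcal/mol at B3LYP-D3(BJ)/def2-SVP: it moves by -0.3 kcal/mol.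

Among the 96 steps of its class computed alike the median move is -0.3 kcal/mol; between -0.8 kcal/mol and +0.4 kcal/mol lie eight of ten: this step lies inside that span.

The class's median move, -0.3 kcal/mol, is small: what counts on a next step of this class computed alike is the allowance: the barrier at B3LYP/def2-SVP with the median added came within 0.7 kcal/mol of the barrier at B3LYP-D3(BJ)/def2-SVP in eight of ten or more of these steps.

For this step too the sum came within the allowance: 8.7 kcal/mol, 0.0 kcal/mol from its barrier at B3LYP-D3(BJ)/def2-SVP; with nothing added the two barriers lie 0.3 kcal/mol apart; this step is itself among the 96 steps counted.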